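In `[H]/N=[C:8](\[CH:5]=[C:6](C)[CH3:2])[CH3:3]>>[CH4:3].C[C:6]([CH:5]=[C:8]=N)=[CH2:2]`, the reacting atoms form a ring of six atoms at the saddle point. The steps of one class all share one pattern of changing bonds between the same elements; in this step a carbon-hydrogen bond forms, a carbon-carbon bond breaks, a carbon-hydrogen bond breaks, two carbon-carbon single bonds become double bonds and a carbon-carbon double bond becomes a single bond; the members are steps that start from one molecule, taken from two public data sets and computed anew. The class takes in which changing bonds share an atom and leaves out all else in a structure; in size the members go up to 9 non-hydrogen atoms.

What does the starting molecule carry at these atoms? It is one open-chain molecule with a carbon-nitrogen double bond at C8, and the nitrogen bears one hydrogen. C8 also carries the methyl carbon C3 and is joined by a single bond to C5. C5 bears one hydrogen and stands in a double bond to C6. C6 carries two methyl groups. C2 is the carbon of one of them, and H2 is one of the three hydrogens on C2.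

Which bonds to hydrogen change? H2 is the one hydrogen involved: C2-H2 breaks and C3-H2 forms.

Which bonds between carbons change? C3-C8 breaks in the same step, and this parts C3 from the chain. Along the chain of C2, C6, C5 and C8, C2-C6 rises to a double bond, C6-C5 drops to a single bond and C8-C5 rises to a double bond.

What is new in the products? There are two molecules. One is methane, built on C3 with the former H2 as its new hydrogen. In the other, C2 is a methylene end, and C8 bears two double bonds, one to C5 and one to the nitrogen, and no other substituent.

B3LYP-D3(BJ)/def2-SVP, gas phase, for energies, geometries and harmonic frequencies alike; in this class one molecule passes through the saddle point, and both barriers count from the minimum at the reactant end of the path. To the electronic barrier is added the change in zero-point energy, the energy that a molecule's vibrations keep even at absolute zero. The electronic barrier of this step, 82.7 kcal/mol, becomes 76.5 kcal/mol with zero-point energy: the correction amounts to -6.2 kcal/mol. 30 of this class's steps give a median correction of -4.6 kcal/mol; their middle four fifths span -5.7 kcal/mol to -3.9 kcal/mol; the step told here lies under that range. To estimate a further step of this class, take 4.6 kcal/mol off its electronic barrier and expect to be within 1.1 kcal/mol, as for at least four in five counted steps. Here: 82.7 kcal/mol less 4.6 kcal/mol leaves 78.1 kcal/mol, against 76.5 kcal/mol computed: 1.6 kcal/mol apart, outside the margin.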